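In the step `C[C:10]([CH3:1])=[C:6](C)[CH-:2][N+:9]#[C:3]c1cccc(C#N)c1>>C[C:10](=[CH2:1])/[C:6](C)=[CH:2]\[N:9]=[CH:3]\c1cccc(C#N)c1`, which bonds are made and broken, and what barrier does the step carry?

H1-C3 has to be made and H1-C1 has to be broken. The step drawn here, read from left to right, is a [1,6] shift of hydrogen from a methyl group, cis to the dipole on the far carbon of the vinyl group, to the nitrile carbon of a C-vinyl nitrile ylide, giving a 2-azatriene.

The left-hand molecule is a nitrile ylide in which C3 is joined to N9 by a triple bond and carries a phenyl ring with a cyano group meta to C3. N9 bears the formal positive charge and is bonded to C2, which bears the formal negative charge and one hydrogen. C2 is bonded to C6, and C6 carries a methyl group and is double-bonded to C10. C10 carries two methyl groups, and C1 is the carbon of one of them, with H1 among its three hydrogens. The atoms C1, C10, C6, C2, N9 and C3 form an open chain of six, with the donating carbon at one end and the receiving carbon at the other.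

H1 passes from C1 to C3. C1 becomes a methylene end, and C1-C10 rises to a double bond. C10-C6 drops to a single bond, and C6-C2 rises to a double bond. The carbon-nitrogen bond at C3 is drawn triple on the left and double on the right. The right-hand molecule carries no formal charge, and its C3 bears the former H1 and the aryl ring.

A barrier is counted from the reactant at its lowest located minimum; the structures are the gas-phase ones throughout, and a solvent model is laid on them in single-point calculations; the level is B3LYP-D3(BJ)/def2-SVP throughout, and the kind of energy is electronic. This step has a barrier of 12.8 kcal/mol in a conductor-like polarizable continuum model of acetonitrile and one of 13.5 kcal/mol in the SMD (solvation model based on density) continuum model of acetonitrile: a change of +0.7 kcal/mol. With 166 steps of this class counted, the barrier shifts by a median of +0.6 kcal/mol, in eight of ten steps by +0.5 kcal/mol to +0.8 kcal/mol; this step, itself counted, lies within that span. Where a further step of this class comes in, the barrier in the SMD model of acetonitrile is estimated as the one in the conductor-like model of acetonitrile plus 0.6 kcal/mol, plus or minus 0.2 kcal/mol (so far does the span reach from its median); such a margin leaves each model's own error aside. Worked through for this step, 12.8 kcal/mol plus 0.6 kcal/mol equals 13.4 kcal/mol; computed in the SMD model of acetonitrile, the barrier is 13.5 kcal/mol; the two lie 0.1 kcal/mol apart, inside the margin; with nothing added the gap would be 0.7 kcal/mol.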